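Let us put both reactions on the board and start with what the drawings give us. One is `Clc1cccc([N:6]=[N+:3]=[N-:1])c1.C/[CH:8]=[CH:4]\[N+](=O)[O-]>>C[C@@H:8]1[N:1]=[N:3][N:6](c2cccc(Cl)c2)[C@@H:4]1[N+](=O)[O-]`, and the other is `C[N:6]=[N+:3]=[N-:1].C/[CH:8]=[CH:4]\[N+](=O)[O-]>>C[N:6]1[N:3]=[N:1][C@@H:8](C)[C@H:4]1[N+](=O)[O-]`. Each has a chain of three nitrogens, N1, N3 and N6, with a formal minus on N1 and a formal plus on N3. Each meets the same partner, `C/[CH:8]=[CH:4]\[N+](=O)[O-]`, whose two alkene carbons are C4, carrying the nitro group, and C8, carrying a methyl group.

Now we read off the bonds. N6-C4 forms, and N1-C8 forms. C4-C8 drops to a single bond, and N6-N3 drops to a single bond as well. The drawn product in the aryl case is `C[C@@H:8]1[N:1]=[N:3][N:6](c2cccc(Cl)c2)[C@@H:4]1[N+](=O)[O-]`, with a five-membered ring made of N1, N3, N6, C4 and C8.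

One thing separates the two reactions: the group on N6, which is 3-chlorophenyl in one member and methyl in the other. That group stands directly on an atom that gains a bond, and the nitro group stands on the carbon at the other end of that same new bond. Everything else on the board is common to both.

So we have questions to write down. How high is each barrier? How far has each new bond come at the transition state? How evenly do the two bonds change, and where does the step end?

We begin with the energies: unless something else is named, an energy here is an electronic energy at ωB97M-V/def2-TZVP on geometries from B3LYP-D3(BJ)/def2-SVP in the gas phase and a barrier is counted from the separated molecules. Now the barrier itself: from the methyl member to the 3-chlorophenyl member the barrier in electronic energy above the separated molecules at ωB97M-V/def2-TZVP//B3LYP-D3(BJ)/def2-SVP in the gas phase goes up by 1.2 kcal/mol, from 17.4 kcal/mol to 18.6 kcal/mol.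

Next we step inside the two transition states, and we fix our language for that: bond orders are Wiberg bond orders in the IAO basis and charges are IAO charges, at B3LYP-D3(BJ)/def2-SVP. Where on the path does each one stand? The transition state is early in both members.

N6-C4 forms at the atom carrying the changed group, and N1-C8 forms at the opposite end of the chain. Which of them has come further in the aryl case? At the transition state of the 3-chlorophenyl member, N6-C4 is less advanced than N1-C8.

Let us now set the two members side by side: the two members are about the same in the mean share of their change in bond order that the two forming bonds have made, the charge on N6, the charge on N1, the charge on C4 and the charge on C8, all at the transition state. And how evenly do the two new bonds change in each? The synchronicity at the transition state of the 3-chlorophenyl member, 0.80, is smaller than that at the transition state of the methyl member, 0.86.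

Then the end of the path, the closed ring: the reaction energy in electronic energy between the separate, relaxed molecules of the two sides at ωB97M-V/def2-TZVP//B3LYP-D3(BJ)/def2-SVP in the gas phase for the methyl member, -35.6 kcal/mol, is lower than that for the 3-chlorophenyl member, -33.7 kcal/mol.

One more line for the board, beside the barrier change we wrote down: the barrier in electronic energy above the separated molecules at B3LYP-D3(BJ)/def2-SVP in the gas phase for the methyl member, 11.6 kcal/mol, and that for the 3-chlorophenyl member, 12.4 kcal/mol, are about the same.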